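A: Start with the drawn reactant, `CC[C:3]([S:5][CH2:6][CH:4]=[CH2:1])=[CH2:2]`. Sulfur S5 sits between two carbon groups. On one side it is bonded to C3, which carries an ethyl group and a double bond to the methylene end C2. On the other side it is bonded to the methylene C6, which is joined to C4, and C4 is doubly bonded to the terminal methylene C1.

B: And the product, `CC[C:3](=[S:5])[CH2:2][CH2:1][CH:4]=[CH2:6]`?

A: C3 keeps its ethyl group and is now doubly bonded to S5. C2-C1 forms. S5-C6 breaks. C2-C3 drops to a single bond, and C4-C1 drops to a single bond as well. C3-S5 rises to a double bond, and C6-C4 rises to a double bond.

B: The reacting atoms C2, C3, S5, C6, C4 and C1 make a ring of six atoms at the transition state, and its shape is a chair. What would one expect from the structures alone?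

A: The forecaster reasoned that the two main bond changes would pass through a single transition state, so the path should run in one stage. It reasoned that the thioketone product should be less stabilised than a ketone, so the release of energy should be smaller than in the oxygen analogue. From that the forecaster concluded that the transition state would be central.

B: And the sequence?

A: The forecaster thought that the soft bond from sulfur to the allyl carbon would stretch while the new carbon-carbon bond would still be long. So S5-C6 was expected to change before C2-C1. The forecaster argued that this bond to sulfur should loosen more readily than a carbon-oxygen bond, and it expected the barrier to lie moderately below that of the oxygen analogue.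

B: Then follow the path. Conventions, please.

A: For all that comes now, energies are given in electronic energy at B3LYP-D3(BJ)/def2-SVP in the gas phase, unless something else is named, and a barrier is counted from the minimum at the reactant end of the path. Also, bond orders are Wiberg bond orders in the IAO basis.

B: Where do the two ends C2 and C1 stand at the start of the stretch, and how is sulfur still attached to C6?

A: In the calculation, 2% into the stretch of the path in which the bonds change, the electronic energy at B3LYP-D3(BJ)/def2-SVP in the gas phase stands at 5.4 kcal/mol above the minimum at the reactant end of the path; C2-C1 is 2.80 Å long (bond order 0.04), S5-C6 is 1.90 Å long (0.90).

B: Next I want the same two contacts at the top of the profile.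

A: There, 50% into that stretch the energy stands at 19.3 kcal/mol; C2-C1 is 2.14 Å long (bond order 0.42), S5-C6 is 2.35 Å long (0.46).

B: How high is the climb, then?

A: The path's own top corresponds to a barrier of 19.3 kcal/mol in electronic energy above the minimum at the reactant end of the path at B3LYP-D3(BJ)/def2-SVP in the gas phase. A single-point energy on the same geometries yields a barrier of 26.0 kcal/mol in electronic energy above the minimum at the reactant end of the path at ωB97M-V/def2-TZVP//B3LYP-D3(BJ)/def2-SVP in the gas phase.

B: Set that against the height named in advance.

A: On the height, the blind forecast of 24.0 kcal/mol for the barrier in electronic energy above the minimum at the reactant end of the path at B3LYP-D3(BJ)/def2-SVP in the gas phase was 4.7 kcal/mol too high.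

B: The shape of the profile?

A: The blind forecast that the path would run in one stage holds: the path runs in one stage.

B: Where does the saddle point lie among the bond changes?

A: As to its position, the forecast that the transition state would be central holds: judged by how far the bond changes have come, the transition state is central.

B: That leaves the two bonds, S5-C6 and C2-C1.

A: For that pair, the forecast that S5-C6 would change before C2-C1 along the path has the numbers leaning in its favour: the bond orders put S5-C6 slightly ahead, though not by enough on every measure for a firm call.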